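`C=CC[N+:3](=[CH2:2])[O-:8].C1CC1[CH:7]=[CH2:9]>>C=CC[N:3]1[CH2:2][CH2:9][C@H:7](C2CC2)[O:8]1`

`C=CC[N+:3](=[CH2:2])[O-:8].CC(=O)N[CH:7]=[CH2:9]>>C=CC[N:3]1[CH2:2][CH2:9][C@@H:7](NC(C)=O)[O:8]1`

The two reactions drawn here belong to one class: read from left to right, each is a 1,3-dipolar cycloaddition of a nitrone to an alkene.

Both the cyclopropyl member and the acetamido member start from one nitrone, `C=CC[N+:3](=[CH2:2])[O-:8]`. In this molecule N3 bears a formal positive charge, O8 bears a formal negative charge, a double bond joins N3 to the methylene carbon C2, and an allyl group stands on N3. Its partner in each member is an alkene with a terminal methylene carbon, C9, double-bonded to C7. In both reactions C2-C9 forms and O8-C7 forms. C2-N3 drops to a single bond, C9-C7 drops to a single bond, and the formal charges on N3 and O8 are gone in the product. No bond breaks as drawn. The one group that is changed stands on C7, an atom that gains a bond. The cyclopropyl member carries there a three-membered carbon ring, attached through one of its ring carbons. The acetamido member carries there an acetamido group, attached through its nitrogen, which also bears a hydrogen and an acetyl group. Each product is a saturated five-membered ring running N3, C2, C9, C7, O8 and back to N3. The allyl group stays on N3 with its double bond intact, and the varied group stays on C7, next to O8.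

The energies in both media rest on the geometries optimised in the gas phase; all barriers here are electronic energies from one level, B3LYP-D3(BJ)/def2-SVP; two barriers that lie 1.0 kcal/mol or less apart count as too close to call; either member's barrier starts from the separated molecules. In the gas phase one finds a barrier of 6.4 kcal/mol for the cyclopropyl member and of 5.2 kcal/mol for the acetamido member; the acetamido member's is the lower by 1.2 kcal/mol. The barriers in a conductor-like polarizable continuum model of toluene are 7.8 kcal/mol for the cyclopropyl member and 7.4 kcal/mol for the acetamido member: 0.4 kcal/mol apart, and so too close to call. Between the gas phase and the conductor-like model of toluene the two barriers move by +1.4 kcal/mol (the cyclopropyl member) and +2.2 kcal/mol (the acetamido member); the gap, the acetamido member's barrier less the cyclopropyl member's, goes from -1.2 kcal/mol to -0.4 kcal/mol: a move of 0.8 kcal/mol. For the 161 pairs counted in this class, which 208 reactions make up, the sizes of the moves have these medians: 1.5 kcal/mol for a barrier, 0.2 kcal/mol for a gap; for eight of ten gaps the move is 0.5 kcal/mol or less; where the gap is called in the gas phase, in 97 pairs, the order holds in the conductor-like model of toluene in 87, turns in none and is too close to call in 10; this pair is among those counted. When a further pair of the class is taken up, the estimate of the gap in the conductor-like model of toluene is the gap in the gas phase, to within 0.5 kcal/mol in eight cases of ten; a barrier by itself moves by 1.5 kcal/mol in the median, at least twice as far as a gap (0.2 kcal/mol); these numbers are on the change of medium alone, not on how true the continuum model is. With 0.8 kcal/mol, the move of this pair's gap lies beyond the 0.5 kcal/mol that eight of ten keep; the order of the two is called in the gas phase and too close to call in the conductor-like model of toluene.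

How often such an estimate holds was counted on some computed cases of the class; for further cases it may hold less often.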